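`CC(C)(C)[N:8]=[N+:3]=[N-:4].C[C:7]#[C:6]Br`

Two bonds have to be made here, N8-C6 and N4-C7, and none is broken outright. The azide `CC(C)(C)[N:8]=[N+:3]=[N-:4]` carries a tert-butyl group on N8, with N3 in the middle of the chain and N4 at the open end. The alkyne `C[C:7]#[C:6]Br` has bromine on C6 and a methyl group on C7. With labels on the reacting atoms the whole change is `CC(C)(C)[N:8]=[N+:3]=[N-:4].C[C:7]#[C:6]Br>>CC(C)(C)[n:8]1[n:3][n:4][c:7](C)[c:6]1Br`. In the product `C[c:7]1[n:4][n:3][n:8](C(C)(C)C)[c:6]1Br` the three nitrogens and the two carbons sit in a five-membered ring, with the tert-butyl group on N8 next to the bromine-bearing C6, and the methyl-bearing C7 joined to N4. As drawn, the triple bond C6-C7 ends up as a ring bond of the triazole, and the chain of nitrogens N8, N3 and N4 is redrawn as well.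

What does a chemist want to learn from such a ring closure? How does the path run from one end to the other? Where on it does the transition state lie, and how high is it? How do the two new bonds stand at the top?

Two conventions come in ahead of the numbers. For the bonds, by bond order is meant the Wiberg bond order in the IAO basis. For the energies, what follows is electronic energy at B3LYP-D3(BJ)/def2-SVP in the gas phase wherever nothing else is named, with each barrier counted from the complex of the two partners.

Start at the reactant end and look at the two gaps between the ends of the azide and the two alkyne carbons: 4% into the stretch of the path in which the bonds change, the electronic energy at B3LYP-D3(BJ)/def2-SVP in the gas phase stands at 15.8 kcal/mol above the complex of the two partners; N8-C6 is 2.48 Å long (bond order 0.08), N4-C7 is 2.47 Å long (0.08).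

Next comes the question of the top. In the calculation, the transition state comes at 29% of the stretch of the path in which the bonds change, and the reacting atoms form a ring of five atoms there. Judged by how far the bond changes have come, the transition state is early. As for the two gaps at that place, at the transition state, N4-C7 and N8-C6 are about equally far along.

Beyond the top, the thing to watch is again the pair of nitrogen-carbon contacts, now with an eye on their bond orders. At the next stop, 51% into the stretch of the path in which the bonds change, the electronic energy at B3LYP-D3(BJ)/def2-SVP in the gas phase stands at 14.1 kcal/mol above the complex of the two partners; N8-C6 is 2.04 Å long (bond order 0.53), N4-C7 is 1.87 Å long (0.63).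

Each new bond also has its own midpoint on the path. According to the computed bond orders, N8-C6 reaches half of its change at 57% of the stretch of the path in which the bonds change, and N4-C7 reaches half of its change at 53% of that stretch.

Does anything interrupt the journey, such as an intermediate with the ring still open? For the path as a whole, the path runs in one stage.

That leaves the height of the climb, which is what decides whether the reaction is worth setting up. The path itself has a barrier in electronic energy above the complex of the two partners at B3LYP-D3(BJ)/def2-SVP in the gas phase that comes to 21.9 kcal/mol. On the same geometries, a second method yields a barrier in electronic energy above the complex of the two partners at ωB97M-V/def2-TZVP//B3LYP-D3(BJ)/def2-SVP in the gas phase that comes to 26.0 kcal/mol.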